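Two bonds have to be made in `Cl/[CH:7]=[CH:5]/[CH:3]=[CH2:6].C1CC1[CH:1]=[O:9]>>Cl[C@H:7]1[CH:5]=[CH:3][CH2:6][C@H:1](C2CC2)[O:9]1`, C6-C1 and C7-O9, and no pair of bonded atoms comes apart. The step drawn here, read from left to right, is a hetero-Diels-Alder reaction of a diene with a heterodienophile. The diene `Cl/[CH:7]=[CH:5]/[CH:3]=[CH2:6]` is an open chain of four carbons, C7, C5, C3 and C6, with double bonds at C5-C7 and C3-C6, joined through the single bond C3-C5. C7 carries the chlorine atom and one hydrogen, C5 and C3 carry one hydrogen each, and C6 is a methylene end with two hydrogens. As drawn, the chlorine atom and C3 stand trans across the C5-C7 double bond. The heterodienophile `C1CC1[CH:1]=[O:9]` is cyclopropanecarbaldehyde: its carbonyl carbon C1 is double-bonded to O9 and carries one hydrogen and the cyclopropyl ring. The bonds of that three-membered ring are absent from the list of bonds that change. The methylene end C6 joins the carbonyl carbon C1 as C6-C1 forms, and the chlorine-bearing carbon C7 joins the carbonyl oxygen as C7-O9 forms. In the same step C1-O9 drops to a single bond, C6-C3 drops to a single bond, C5-C7 drops to a single bond, and C3-C5 rises to a double bond. At the transition state the reacting atoms form a ring of six atoms, and its shape is exo. The product `Cl[C@H:7]1[CH:5]=[CH:3][CH2:6][C@H:1](C2CC2)[O:9]1` has a new six-membered ring holding one oxygen, O9, which now links C7 and C1. C7 bears chlorine and hydrogen beside that oxygen, C1 bears the cyclopropyl ring and hydrogen, and both are drawn as defined stereocentres. Barriers from the separated molecules, in electronic energy, in the gas phase, on geometries optimised at B3LYP-D3(BJ)/def2-SVP. +2.7 kcal/mol: by so much this step's barrier moves from B3LYP-D3(BJ)/def2-SVP, 24.9 kcal/mol, to B3LYP-D3(BJ)/def2-TZVP, 27.6 kcal/mol. Among the 638 steps of its class computed alike the median move is +3.9 kcal/mol; between +3.0 kcal/mol and +4.9 kcal/mol lie eight of ten: this step lies under the lower end of that span. Add the class's median to a barrier at B3LYP-D3(BJ)/def2-SVP: in eight of ten or more of these steps the sum lay within 1.0 kcal/mol of the barrier at B3LYP-D3(BJ)/def2-TZVP; on a next step of the class allow for as much. On this step itself 24.9 kcal/mol with the median added gives 28.8 kcal/mol, 1.2 kcal/mol from the 27.6 kcal/mol at B3LYP-D3(BJ)/def2-TZVP: outside that allowance.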